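`[CH2:2]=[N+:9]=[N-:4].c1cncc([C:3]#[CH:5])c1>>c1cncc([C:3]2=[CH:5][N:4]=[N:9][CH2:2]2)c1`

`[CH2:2]=[N+:9]=[N-:4].CC(C)[C:3]#[CH:5]>>CC(C)[C:3]1=[CH:5][N:4]=[N:9][CH2:2]1`

The pair shown is made of two reactions of a single class: each time, from left to right as drawn, a 1,3-dipolar cycloaddition of a diazo compound to an alkyne.

The single change between the two structures is the group on C3: the 3-pyridyl member carries a pyridine ring, bonded through a ring carbon that is separated from the ring nitrogen by one further ring carbon, and the isopropyl member carries an isopropyl group. On the left-hand side of each reaction stand two molecules. One is diazomethane, in which C2 is bonded to N9 and N9 to N4, with a formal positive charge on N9 and a formal negative charge on N4. The other is a terminal alkyne, with a triple bond between C3 and C5. On the right-hand side of each reaction stands one molecule, with a five-membered ring of C2, C3, C5, N4 and N9 and no formal charges. In both members, the right-hand side has two bonds that the left-hand side lacks: C2-C3 and N4-C5. No connection between two atoms is gone. C2-N9, a double bond on the left-hand side, drops to a single bond, and C3-C5, a triple bond on the left-hand side, is a double bond on the right-hand side. On each side the group sits directly on C3, an atom whose bonds change.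

Lower means more negative or less positive, and a lower member is named only where the two differ by more than 1.0 kcal/mol; the structures of reactants and products were optimised once, in the gas phase, and both media use them; what is compared throughout is the electronic reaction energy at B3LYP-D3(BJ)/def2-SVP; either member's reaction energy is a difference between the separate, relaxed molecules of the two sides: right-hand side less left-hand side.

The 3-pyridyl member has a reaction energy of -54.8 kcal/mol in the gas phase, the isopropyl member one of -54.2 kcal/mol; neither is named as the lower, since 0.6 kcal/mol is too close to call.

The 3-pyridyl member's reaction energy in a conductor-like polarizable continuum model of acetonitrile amounts to -57.4 kcal/mol, the isopropyl member's to -56.3 kcal/mol: a difference of 1.1 kcal/mol, and the 3-pyridyl member lies lower.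

Run the isopropyl member's reaction forwards and the 3-pyridyl member's backwards, on paper: the energy of that exchange is the isopropyl member's reaction energy less the 3-pyridyl member's.

On going from the gas phase to the conductor-like model of acetonitrile the reaction energy of the 3-pyridyl member shifts by -2.6 kcal/mol, the one of the isopropyl member by -2.1 kcal/mol; the difference reads +0.6 kcal/mol in the gas phase and +1.1 kcal/mol in the conductor-like model of acetonitrile and so changes by 0.5 kcal/mol.

In this class, where 329 pairs of 315 reactions are counted, a reaction energy shifts by 1.0 kcal/mol in the median, a difference by 0.6 kcal/mol (sizes only); eight in ten differences change by 1.6 kcal/mol at most; of 261 pairs with a lower member in the gas phase, that member is still the lower in the conductor-like model of acetonitrile in 227, the other one in none, and the call is too close in 34; the pairs counted for the class include this pair.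

If a further pair from the class is to be judged, the difference in the gas phase is kept as the estimate in the conductor-like model of acetonitrile, with 1.6 kcal/mol either way covering eight cases out of ten; the ranking is kept in 227 of 261 ranked pairs; for a single reaction energy the median shift is 1.0 kcal/mol: above a difference's 0.6 kcal/mol, yet under twice that; the counts compare one setting with the other and give no verdict on the continuum model.

The rule, applied to this pair, misses by 0.5 kcal/mol, within the 1.6 kcal/mol allowed; in the gas phase no lower member can be named, while in the conductor-like model of acetonitrile the 3-pyridyl member lies lower.

How often such an estimate holds was counted on some computed cases of the class; for further cases it may hold less often.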